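Two dienes meet one aldehyde. In `CO/[CH:3]=[CH:4]/[CH:2]=[CH:6]/C.FC[CH:7]=[O:9]>>CO[C@@H:3]1[CH:4]=[CH:2][C@H:6](C)[C@@H:7](CF)[O:9]1` the diene `C/[CH:6]=[CH:2]/[CH:4]=[CH:3]/OC` carries a methoxy group on C3 and a methyl group on C6. In `C/[CH:6]=[CH:2]/[CH:4]=[CH:3]/c1ccccc1.FC[CH:7]=[O:9]>>C[C@H:6]1[CH:2]=[CH:4][C@@H:3](c2ccccc2)[O:9][C@@H:7]1CF` the diene `C/[CH:6]=[CH:2]/[CH:4]=[CH:3]/c1ccccc1` carries a phenyl group on C3 and the same methyl group on C6. The aldehyde `[O:9]=[CH:7]CF` has a fluoromethyl group on its carbonyl carbon C7, and its carbonyl oxygen is O9. Two bonds form, C6-C7 and C3-O9, and the product holds a ring of six atoms. The group that is changed stands directly on C3, an atom that gains a bond. Both members take the exo path.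

What should the change do? The forecaster reasoned that the diene would be the electron-rich partner and that C6 would attack C7. It pictured positive character building on C3 with O9 still distant. A methoxy group on C3 should stabilise such a centre through its lone pair and should raise the occupied frontier orbital of the diene. The forecaster judged phenyl a far weaker donor that would have to rotate out of full conjugation at C3. The forecaster expected the methoxy member to have the lower barrier, and it guessed a definite size for the gap.

What follows is electronic energy at ωB97M-V/def2-TZVP on geometries from B3LYP-D3(BJ)/def2-SVP in the gas phase, with each barrier counted from the separated molecules, wherever nothing else is named. The blind forecast that the methoxy member would have the lower barrier holds: the barrier in electronic energy above the separated molecules at ωB97M-V/def2-TZVP//B3LYP-D3(BJ)/def2-SVP in the gas phase for the methoxy member, 19.9 kcal/mol, is lower than that for the phenyl member, 24.1 kcal/mol. In the calculation, the barrier in electronic energy above the separated molecules at ωB97M-V/def2-TZVP//B3LYP-D3(BJ)/def2-SVP in the gas phase of the phenyl member lies 4.2 kcal/mol above that of the methoxy member. On the size of that gap, the blind forecast of 4.0 kcal/mol for the gap by which the methoxy member would lie below the other, both barriers taken in electronic energy above the separated molecules at ωB97M-V/def2-TZVP//B3LYP-D3(BJ)/def2-SVP in the gas phase, came out 0.2 kcal/mol too small, which counts as a hit.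

What sits on C3, the atom with the changed group, at each transition state? Bond orders are Wiberg bond orders in the IAO basis and charges are IAO charges, at B3LYP-D3(BJ)/def2-SVP. Taking C3 itself, the charge on C3 at the transition state of the methoxy member, 0.21 e, is more positive than that at the transition state of the phenyl member, 0.01 e.

How far has each new bond come? At the transition state of the methoxy member, C3-O9 is less advanced than C6-C7. How evenly do the two bonds change? The synchronicity at the transition state of the phenyl member, 0.83, is larger than that at the transition state of the methoxy member, 0.74. Elsewhere at the saddle point, the two members are about the same in the mean share of their change in bond order that the two forming bonds have made, the charge on C6 and the charge on C7, all at the transition state.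

Where does the step end? The reaction energy in electronic energy between the separate, relaxed molecules of the two sides at ωB97M-V/def2-TZVP//B3LYP-D3(BJ)/def2-SVP in the gas phase for the methoxy member, -31.9 kcal/mol, is lower than that for the phenyl member, -25.8 kcal/mol.

A second pair of barriers stands beside the first: the barrier in electronic energy above the separated molecules at B3LYP-D3(BJ)/def2-SVP in the gas phase for the phenyl member, 18.4 kcal/mol, is higher than that for the methoxy member, 13.7 kcal/mol.

Now for O9, the other end of the carbon-oxygen bond: the charge on O9 at the transition state of the methoxy member, -0.50 e, is more negative than that at the transition state of the phenyl member, -0.46 e. Does the charge on O9 go along with the barrier here?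

In this pair the lower barrier in electronic energy above the separated molecules at ωB97M-V/def2-TZVP//B3LYP-D3(BJ)/def2-SVP in the gas phase goes with the more negative charge on O9 at the transition state.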